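In `CC[C:6](C)=[N+:7]=[N-:5].COC[N:2]=[CH2:3]>>CC[C@:6]1(C)[N:7]=[N:5][N:2](COC)[CH2:3]1`, the new bonds are C6-C3 and N5-N2. C6-N7 drops to a single bond, and C3-N2 drops to a single bond. The step drawn here, read from left to right, is a 1,3-dipolar cycloaddition of a diazo compound to an imine. Partner A is `CC[C:6](C)=[N+:7]=[N-:5]`, which bears N5, C6 and N7, and partner B is `[CH2:3]=[N:2]COC`, which bears N2 and C3. In partner A, C6 carries a methyl and an ethyl group, N7 carries the formal positive charge and N5 the formal negative charge. In partner B, C3 is a methylene end and N2 carries a methoxymethyl group. The product is a ring of five atoms, C6, N7, N5, N2 and C3, with a double bond between N7 and N5 and no formal charges. In this ring, C6 is bonded to the methyl group, the ethyl group, N7 and C3. N2 has three single bonds: to C3, to N5 and to the methoxymethyl group.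

The drawing leaves several questions open. Do both new bonds arise in a single stage of the path? How long are they at the saddle point, and which has come further? Which partner gives electrons, and what does each pay in distortion?

In the calculation, the path has a single stage, and the transition state on it has a single imaginary frequency of 395i cm-1. Within that mode, C6-C3 makes up 60% of the stretching of the two forming bonds in the imaginary mode, and N5-N2 makes up 40% of the stretching of the two forming bonds in the imaginary mode. The optimised saddle point has C6-C3 at 2.10 Å and N5-N2 at 2.26 Å at the transition state. For comparison, the ring has C6-C3 measuring 1.54 Å at the product end of the path and N5-N2 measuring 1.37 Å.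

The bond orders are of Wiberg's kind, in the IAO basis, at B3LYP-D3(BJ)/def2-SVP. The forming bonds appear as C6-C3 with a bond order of 0.42 at the transition state and N5-N2 with a bond order of 0.26. Among the bonds already present stand C6-N7 with a bond order of 1.18, C3-N2 with a bond order of 1.55 and N7-N5 with a bond order of 2.34. How far has each forming bond come? C6-C3 has made 43% of its change in bond order, and N5-N2 has made 23% of its change in bond order. At the transition state, C6-C3 is further along than N5-N2. On average the two forming bonds stand at 33% of their change in bond order at the transition state, and this is an early transition state.

Which partner gives electrons? Two pairings of frontier orbitals are open, and the gap from the HOMO of partner A to the LUMO of partner B at B3LYP-D3(BJ)/def2-SVP, 5.2 eV, is smaller than the gap from the HOMO of partner B to the LUMO of partner A at B3LYP-D3(BJ)/def2-SVP, 6.0 eV.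

How high is the climb to this saddle point? The level is M06-2X/def2-TZVP//B3LYP-D3(BJ)/def2-SVP in the gas phase and the energies are given in electronic energy, unless something else is named; a barrier is counted from the complex of the two partners. The calculation places the transition state at a 16.9 kcal/mol barrier in electronic energy above the complex of the two partners at M06-2X/def2-TZVP//B3LYP-D3(BJ)/def2-SVP in the gas phase. What does it cost to bend each partner into shape? The electronic distortion energy of partner A at B3LYP-D3(BJ)/def2-SVP in the gas phase, 18.5 kcal/mol, is larger than that of partner B, 10.4 kcal/mol. The 18.5 kcal/mol of electronic energy to distort partner A, the 10.4 kcal/mol of electronic energy to distort partner B and the electronic interaction energy of -21.8 kcal/mol between them add up to the barrier of 7.1 kcal/mol in electronic energy above the separated molecules at B3LYP-D3(BJ)/def2-SVP in the gas phase. Where does the step end? The ring lies at the close of the path, with a -27.2 kcal/mol reaction energy in electronic energy between the minima at the two ends of the path at M06-2X/def2-TZVP//B3LYP-D3(BJ)/def2-SVP in the gas phase.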